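Start at the reactant end of the path, where no bond has begun to change: `COc1ccc([C:2]2=[CH:1][CH:8]=[CH:3][C@@H:4]2[SiH3:5])cc1>>COc1ccc([C:2]2=[CH:4][C@@H:3]([SiH3:5])[CH:8]=[CH:1]2)cc1`.

As drawn, from left to right, this step is a [1,5]-sigmatropic shift of a silyl group around a cyclopentadiene ring.

Left side of the arrow. The reactant has a five-membered carbon ring; going around it, the atoms are C2, C1, C8, C3 and C4, and C4 closes back onto C2. The drawn double bonds are C1-C2 and C3-C8, with C8-C1 as the single bond between them and C4-C2 as a further single bond. C4 is the one saturated ring carbon. It carries one hydrogen and the silyl group, attached through Si5-C4. Si5 bears three hydrogens and nothing else. C4 has two ring neighbours, and they differ: C3 carries only a hydrogen, while C2 carries a para-methoxyphenyl group, a benzene ring with a methoxy group opposite the point of attachment. C1 and C8 each carry a hydrogen. So the silyl-bearing carbon stands directly next to the aryl-bearing carbon on one side and next to a plain ring carbon on the other.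

Right side of the arrow. The product has the same five ring carbons in the same sequence, and it is an isomer of the reactant. C3 is now the saturated ring carbon, with one hydrogen and the silyl group. C4 carries only a hydrogen. The aryl group stays on C2, and C3 has C4 and C8 as its ring neighbours, so in the product the silyl-bearing carbon is no longer directly bonded to the aryl-bearing carbon.

Now the bond changes, read off the two structures. Si5-C4 breaks and Si5-C3 forms, so one bond to silicon is lost and one is made, and C3 and C4 are directly bonded on both sides of the arrow. Around the ring, C4-C2 rises to a double bond and C8-C1 rises to a double bond. C3-C8 drops to a single bond and C1-C2 drops to a single bond. That makes six changes in all. The aryl ring, its methoxy group and the three hydrogens on Si5 stand on neither list of changing bonds.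

At B3LYP-D3(BJ)/def2-SVP in the gas phase: electronic energies, counted from the minimum at the reactant end of the path; a bond's progress is the share made of its change in Wiberg bond order between the path's two ends. The step has a barrier of 14.9 kcal/mol and a reaction energy of +1.6 kcal/mol. At the saddle point Si5-C3 measures 2.13 Å (bond order 0.45) and Si5-C4 measures 2.15 Å (bond order 0.42). At the saddle point the two forming and breaking bonds have come 52% of their way on the mean; its class, 152 steps computed alike, has a median of 51%, with eight of ten from 49% to 54%: this step lies inside that span. Halved at the median of their reaction energies, +1.4 kcal/mol, these steps show a median of 50% at the saddle points of the half with the lower reaction energies and of 52% in the other half: in this class the bonds have come less far at the saddle points of the steps with the lower reaction energies; this step is of the half with the higher reaction energies. Beside two other classes computed alike, from the most downhill on, each with its median reaction energy and the median of how far the bonds have come at its saddle points: a 1,3-dipolar cycloaddition of a nitrile oxide to an alkyne, 118 steps: -76.2 kcal/mol, 18%; a [3,3]-sigmatropic rearrangement of an allylic imidate to an amide (the Overman type), 90 steps: -19.1 kcal/mol, 45%; this step's class, 152 steps: +1.4 kcal/mol, 51%. A next step of this step's class has 3 points to allow for around the class's median: eight of ten or more of its steps keep within that; less far the lower that next step's reaction energy.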